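`Br[c:1]1[n:10][n:4][cH:6][n:5][n:8]1.C[C:11]#[CH:9]>>C[C:11]1=[CH:9][C@H:6]2[N:4]=[N:10][C@:1]1(Br)[N:8]=[N:5]2`

`OC[c:1]1[n:10][n:4][cH:6][n:5][n:8]1.C[C:11]#[CH:9]>>C[C:11]1=[CH:9][C@H:6]2[N:4]=[N:10][C@:1]1(CO)[N:8]=[N:5]2`

Taken from left to right as drawn, each of the two reactions is a Diels-Alder reaction of an azine with an alkyne.

Same in both members: the left-hand side holds propyne plus a six-membered ring of four nitrogens and two carbons, and the right-hand side holds one bridged bicyclic molecule. In the ring, C1 and C6 are the two carbons, with C6 carrying hydrogen; in propyne, C11 carries the methyl group and C9 the hydrogen. The right-hand side has two bonds that the left-hand side lacks: C1-C11 forms and C6-C9 forms. C1 and C6 are now the bridgeheads, joined through N10-N4, through N8-N5 and through C11-C9. No pair of bonded atoms is separated on the right. What is gone is bond order: C1-N8, C1-N10, N5-C6 and N4-C6, ring bonds on the left, each drops to a single bond; N10-N4 and N8-N5 each rises to a double bond; C11-C9, triple on the left, is a double bond on the right. The one changed group is the substituent on C1: a bromine atom in the bromo member, a hydroxymethyl group, attached through its carbon, in the hydroxymethyl member. On both sides it sits directly on C1, an atom whose bonds change.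

The four numbers rest on the structures optimised in the gas phase; what is compared throughout is the electronic reaction energy at B3LYP-D3(BJ)/def2-SVP; a reaction energy is, for both members, the difference between the separate, relaxed molecules of the two sides, left-hand side subtracted from right-hand side; two reaction energies within 1.0 kcal/mol of each other are too close to call; otherwise the more negative one is named as the lower. The bromo member has a reaction energy of -39.8 kcal/mol in the gas phase, the hydroxymethyl member one of -41.5 kcal/mol: a difference of 1.7 kcal/mol, and the hydroxymethyl member lies lower. In a conductor-like polarizable continuum model of acetonitrile the reaction energy of the bromo member is -36.7 kcal/mol and that of the hydroxymethyl member -37.8 kcal/mol; the two differ by 1.1 kcal/mol, with the hydroxymethyl member the lower. The hydroxymethyl member's reaction energy less the bromo member's equals the energy of an exchange on paper, in which the hydroxymethyl member's reaction runs forwards and the bromo member's backwards. Between the gas phase and the conductor-like model of acetonitrile the shifts in reaction energy are +3.1 kcal/mol for the bromo member, +3.7 kcal/mol for the hydroxymethyl member; the difference reads -1.7 kcal/mol in the gas phase and -1.1 kcal/mol in the conductor-like model of acetonitrile and so changes by 0.6 kcal/mol. For this class the count runs over 100 pairs, which draw on 84 reactions: one reaction energy shifts by 3.2 kcal/mol and a pair's difference by 0.4 kcal/mol (median sizes); in eight pairs out of ten the difference changes by 0.7 kcal/mol at most; 82 pairs can be ranked in the gas phase, and in the conductor-like model of acetonitrile the ranking is unchanged in 74, reversed in none and lost, as too close, in 8; this pair is one of the pairs counted for the class. Looking ahead to the next pair of this class, the difference in the conductor-like model of acetonitrile can be put equal to the one in the gas phase, a rule that is off by 0.7 kcal/mol or less eight times out of ten; of the 82 ranked pairs the ranking survives in 74; a difference changes by 0.4 kcal/mol in the median, a reaction energy on its own shifts by 3.2 kcal/mol: at least twice as much; the 0.7 kcal/mol reflects how the differences scatter, not how accurate the continuum model is. This pair: a change of 0.6 kcal/mol in the difference, within the 0.7 kcal/mol that covers eight pairs in ten; the hydroxymethyl member stays the lower member, in the gas phase and in the conductor-like model of acetonitrile.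

How often such an estimate holds was counted on some computed cases of the class; for further cases it may hold less often.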